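`C[C@@H:3]1[N:4]=[N:1][CH2:8][CH:7]=[C:9]1Cl`

A: Both reactions start from one ring of six atoms. C3 carries a methyl group and is bonded to N4, N4 is double-bonded to N1, N1 is bonded to the methylene carbon C8, C8 is bonded to C7, and C7 is double-bonded to C9, which closes the ring back to C3. In both, C3-N4 and C8-N1 break, N1-N4 leaves as dinitrogen, and an open-chain diene remains. In that diene, C3-C9 and C7-C8 are double bonds and C9-C7 is a single bond.

B: And what differs?

A: One group, the one on C9. The chloro member is `C[C@@H:3]1[N:4]=[N:1][CH2:8][CH:7]=[C:9]1Cl`, the tert-butoxy member `C[C@@H:3]1[N:4]=[N:1][CH2:8][CH:7]=[C:9]1OC(C)(C)C`. C9 keeps its three neighbours, yet both of its ring bonds change in the drawing, and it stands next to C3, which loses its bond to N4. C8, at the other breaking bond, is joined to C9 through C7.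

B: What is open, then? How high is the barrier with each group? And does the exchange show up at C3-N4, next to the group's carbon, or at C8-N1 as well?

A: Start with the energies. What follows is electronic energy at ωB97M-V/def2-TZVP on geometries from B3LYP-D3(BJ)/def2-SVP in the gas phase wherever nothing else is named, with each barrier counted from the reactant at its lowest located minimum. Across the pair, going from the chloro member to the tert-butoxy member raises the barrier in electronic energy above the reactant at its lowest located minimum at ωB97M-V/def2-TZVP//B3LYP-D3(BJ)/def2-SVP in the gas phase by 2.5 kcal/mol, from 11.1 kcal/mol to 13.6 kcal/mol.

B: Now the transition states, one member at a time. C3-N4 is the breaking bond with C9 as a neighbour. How far has it come against C8-N1 with chloro on C9?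

A: By bond order is meant the Wiberg bond order in the IAO basis, by charge the IAO charge, at B3LYP-D3(BJ)/def2-SVP. On that measure, at the transition state of the chloro member, C3-N4 and C8-N1 are about equally far along.

B: And with tert-butoxy on C9?

A: C3-N4 and C8-N1 are about equally far along at the transition state of the tert-butoxy member.

B: Where do the two saddle points stand on the path from ring to diene?

A: The transition state is early in both members.

B: What of the progress of the breaking bonds, the charges on the four atoms at those bonds, and the evenness of the change?

A: Side by side, the two members are about the same in the mean share of their change in bond order that the two breaking bonds have made, the charge on C3, the charge on C8, the charge on N1, the charge on N4 and the synchronicity, all at the transition state.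

B: Where does the step end, with the diene and dinitrogen apart?

A: The reaction energy in electronic energy between the separate, relaxed molecules of the two sides at ωB97M-V/def2-TZVP//B3LYP-D3(BJ)/def2-SVP in the gas phase for the chloro member, -38.3 kcal/mol, is lower than that for the tert-butoxy member, -35.0 kcal/mol.

B: And the barrier on the method that supplied the geometries?

A: There, the barrier in electronic energy above the reactant at its lowest located minimum at B3LYP-D3(BJ)/def2-SVP in the gas phase for the chloro member, 8.3 kcal/mol, is lower than that for the tert-butoxy member, 9.9 kcal/mol.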